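The bonds to be made and broken stand in the reaction `C[c:6]1[n:8][n:2][cH:1][n:5][n:3]1.CO[C:11]#[CH:9]>>CO[C:11]1=[CH:9][C@:6]2(C)[N:8]=[N:2][C@H:1]1[N:5]=[N:3]2`. As drawn, from left to right, this step is a Diels-Alder reaction of an azine with an alkyne. Two bonds form, C6-C9 and C1-C11, and the drawing shows none broken outright. The azine `C[c:6]1[n:8][n:2][cH:1][n:5][n:3]1` is a six-membered ring of four nitrogen atoms and two carbon atoms, with C6 and C1 opposite each other across it. C6 carries a methyl group and C1 a hydrogen. The alkyne `[CH:9]#[C:11]OC` is a terminal one, with a methoxy group on C11 and a hydrogen on C9. C6-C9 links the methyl-bearing ring carbon to the hydrogen-bearing end of the alkyne, and C1-C11 links the hydrogen-bearing ring carbon to the methoxy-bearing end. The product `CO[C:11]1=[CH:9][C@:6]2(C)[N:8]=[N:2][C@H:1]1[N:5]=[N:3]2` is a single molecule with two rings that share C6 and C1, and these two carbons are joined by three bridges of two atoms each: N8-N2, N3-N5 and C9-C11. As drawn, C6-N3, C6-N8, N5-C1 and N2-C1 each drop to a single bond, N3-N5 and N8-N2 each rise to a double bond, and C9-C11 drops to a double bond. C6 and C1 each hold four single bonds on the product side. For both reaction energies the reactant side's energy is taken off the product side's: a difference between the separate, relaxed molecules of the two sides; in this class two molecules become one; everything here is at B3LYP-D3(BJ)/def2-SVP in the gas phase, the geometries and harmonic frequencies too; each species counts as an ideal gas at 1 atm, 298.15 K; what is called the entropy term is minus the temperature times the change of entropy: plus where entropy is lost, minus where it is gained. For this step the calculation gives a reaction energy of -48.0 kcal/mol in electronic energy and of -29.7 kcal/mol in free energy: its correction is +18.3 kcal/mol. +16.0 kcal/mol is the entropy term by itself: two freely moving molecules have become one, which trades translation and rotation for vibration; the remaining +2.3 kcal/mol of the correction comes from zero-point energy and thermal enthalpy. Whatever the class, over 30,148 computed steps in which two molecules become one, the largest with 28 non-hydrogen atoms, the corrections have their median at +18.1 kcal/mol; +16.0 kcal/mol to +19.8 kcal/mol holds four in five; for a step whose class is not counted, that gives the rule by the count of molecules: electronic reaction energy plus 18.1 kcal/mol, margin 2.1 kcal/mol. That count is mostly of cycloadditions, though, and a whole class of any kind can lie outside its margin, often at about 15 kcal/mol. Narrowed to this class (182 counted steps) the median correction is +17.7 kcal/mol and four in five fall between +15.7 kcal/mol and +19.3 kcal/mol; this step's own correction lies inside that range. The class's own rule puts the reaction energy in free energy of a further step of the class at its electronic reaction energy plus 17.7 kcal/mol, margin 2.0 kcal/mol, that range's farthest reach from its median, which covers at least four in five of the counted steps; both margins are on the correction between the two kinds of energy, neither on the level's own error. On this step the rule by the count of molecules gives -29.9 kcal/mol against -29.7 kcal/mol computed: 0.2 kcal/mol apart, inside the count's margin of 2.1 kcal/mol. The class's rule, worked likewise: -48.0 kcal/mol plus 17.7 kcal/mol gives -30.3 kcal/mol, and that lies 0.6 kcal/mol from the computed -29.7 kcal/mol, inside the class's margin of 2.0 kcal/mol; of the two the rule by the count of molecules lands nearer.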